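Which bonds have to be made and broken in the step `c1ccc([C:2]#[N+:7][CH2-:5])cc1.Brc1ccc([C:9]#[CH:4])cc1>>Brc1ccc([C:9]2=[CH:4][C:2](c3ccccc3)=[N:7][CH2:5]2)cc1`, and what barrier does it carry? The step drawn here, read from left to right, is a 1,3-dipolar cycloaddition of a nitrile ylide to an alkyne. Two bonds have to be made, C2-C4 and C5-C9, and none is drawn as broken. The reactant `[CH2-:5][N+:7]#[C:2]c1ccccc1` is the nitrile ylide: C2 bears a phenyl group and is joined by a triple bond to N7, which carries a formal positive charge; N7 is bonded to C5, a methylene carbon with a formal negative charge. The reactant `[CH:4]#[C:9]c1ccc(Br)cc1` is a terminal alkyne: C4 bears one hydrogen, and C9 bears a benzene ring with a bromine atom para to the alkyne. C4-C9 is drawn triple in this molecule and drops to a double bond in the product. The new bond C2-C4 joins the phenyl-bearing carbon of the ylide to the hydrogen-bearing carbon of the alkyne. The new bond C5-C9 joins the methylene carbon to the aryl-bearing carbon of the alkyne. The product `Brc1ccc([C:9]2=[CH:4][C:2](c3ccccc3)=[N:7][CH2:5]2)cc1` is a neutral five-membered ring of C2, C4, C9, C5 and N7. In this ring, C2 and N7 are joined by a double bond, and the formal charges of the ylide are gone. The single bond C2-C4 stands between the two double bonds of the ring, and C5 stands between N7 and C9 as the saturated ring carbon. The zero of every barrier is the separated molecules; the level is B3LYP-D3(BJ)/def2-SVP throughout, and the kind of energy is electronic; nothing was optimised in a solvent model: the gas-phase geometries are kept, and the energy in such a model is computed on them as they are. This step's barrier stands at 4.1 kcal/mol in the gas phase and at 4.7 kcal/mol in a conductor-like polarizable continuum model of toluene; the shift with the change of medium is +0.6 kcal/mol. Taking the 305 counted steps of the class together, the barrier shifts by a median of +1.0 kcal/mol, in eight of ten steps by +0.6 kcal/mol to +1.4 kcal/mol; this step, itself counted, lies at the lower edge of that span. As for a further step of this class, the barrier in the conductor-like model of toluene is estimated as the one in the gas phase plus 1.0 kcal/mol, the margin being 0.4 kcal/mol (so far does the span reach from its median); the margin takes up the spread of the shift: how near a continuum model comes to a real solvent is another matter. For the step at hand, 4.1 kcal/mol plus 1.0 kcal/mol gives 5.1 kcal/mol, while the conductor-like model of toluene gives 4.7 kcal/mol; the two lie 0.4 kcal/mol apart, inside the margin; without the 1.0 kcal/mol of the rule the gap is 0.6 kcal/mol.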